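Question: `C[c:3]1o[c:2](=O)[nH:1][c:7]1O>>[H]/[N:1]=[C:7](\O)[C:3]1(C)O[C:2]1=O` Which has come furthest in its change of bond order at the transition state: the bond between the ring nitrogen and the carbonyl carbon, or the new bond from that carbonyl carbon to the methyl-bearing ring carbon?

Answer: The reactant `C[c:3]1o[c:2](=O)[nH:1][c:7]1O` is drawn as a five-membered ring with a methyl and a hydroxyl group on neighbouring carbons. The product `[H]/[N:1]=[C:7](\O)[C:3]1(C)O[C:2]1=O` is drawn with a three-membered lactone ring. N1-C2 breaks and C2-C3 forms.

The Wiberg bond orders (IAO basis, at B3LYP-D3(BJ)/def2-SVP) of the bonds that change, each at the reactant end of the path, at the transition state and at the product end: C2-C3 0.02, 0.42, 0.90; N1-C2 1.13, 0.41, 0.02; N1-C7 1.05, 1.47, 1.86; C7-C3 1.64, 1.21, 0.96.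

N1-C2 joins the ring nitrogen to the carbonyl carbon, and C2-C3 joins that carbonyl carbon to the carbon with the methyl group; at the transition state N1-C2, which breaks, has gone through 64% of its change in bond order, the most among the bonds that form or break, and C2-C3, which forms, through 45%, the least.

The transition state has a single imaginary frequency of 674i cm-1; the stretching of the two forming and breaking bonds in that mode is shared about evenly: N1-C2 51%, C2-C3 49%.

In e, and once more in the order reactant end of the path, transition state, product end, the labelled atoms bear these IAO charges, at B3LYP-D3(BJ)/def2-SVP: C2 0.56, 0.60, 0.55; N1 -0.34, -0.48, -0.47; C7 0.22, 0.36, 0.34; C3 0.11, 0.01, 0.12.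

N1 is the nitrogen that keeps its hydrogen on both sides of the drawing and stands next to the hydroxyl-bearing carbon; the largest shift toward negative charge among the labelled atoms on the way to the transition state is N1's: 0.14 e.

C7 is that hydroxyl-bearing carbon, placed between the nitrogen and the carbon with the methyl group; the largest shift toward positive charge among the labelled atoms on the way to the transition state is C7's: 0.14 e.

The Wiberg orders of an atom's own changing bonds, summed at the reactant end of the path, then at the transition state, then at the product end: N1 (N1-C2 and N1-C7): 2.18, 1.88, 1.88, with a value at the transition state that is neither its lowest nor its highest by as much as 0.10; C7 (N1-C7 and C7-C3): 2.69, 2.68, 2.82, with a value at the transition state that is neither its lowest nor its highest by as much as 0.10.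

For the passage of the carbonyl carbon C2 through the ring of four reacting atoms, the calculation finds a barrier in electronic energy above the minimum at the reactant end of the path at ωB97M-V/def2-TZVP//B3LYP-D3(BJ)/def2-SVP in the gas phase that comes to 70.4 kcal/mol.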